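Before anything is claimed, what can be read off the structures themselves? `O=c1nc(oc2c([c:6]([O-:4])ccc12)C)C1CCNCC1.[CH2:2](C=C)[Br:3]>>o1c(nc(c2c1c([c:6](cc2)[O:4][CH2:2]C=C)C)=O)C1CCNCC1.[Br-:3]` In the substrate, O4 carries the negative charge and is bonded to the ring carbon C6, and the ring carbon beside C6 bears a methyl group. In the allyl bromide, C2 is a methylene carbon that holds Br3 and a vinyl group. Which bonds have to change? O4-C2 forms and C2-Br3 breaks. The change drawn is a substitution of halide by an aryloxide.

What could one expect from these structures alone? The forecaster reasoned that the charge on O4 would spread into the fused ring and make O4 a weaker nucleophile than a simple phenoxide. It expected this to raise the barrier. The forecaster judged that the methyl group would have only a small effect. The forecaster argued that the vinyl group would help by stabilising the transition state. The forecaster pictured a roughly central transition state that might lean late. It guessed a value for the barrier and a length for each of the two bonds.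

Those guesses need a geometry to be tested against. How far apart do O4, C2 and Br3 stand at the transition state? The computed structure has O4-C2 measuring 2.04 Å and C2-Br3 at 2.52 Å at the transition state. The guess of 2.00 Å for O4-C2 is 0.04 Å shorter than the calculated value. Now the bond to the bromine. The forecast of 2.33 Å for C2-Br3 is 0.19 Å shorter than the calculated value.

A stretched bond means little without a reference. For the bond to Br3, the computation shows C2-Br3 at 1.97 Å at the start of the path. For the bond to O4, it has O4-C2 at 1.45 Å at the product end.

Can lengths alone say how much bonding is present? A second measure is needed. GFN2-xTB provided both the charges and the Wiberg bond orders. The computed values are a bond order of 0.30 for O4-C2 in the transition structure, a bond order of 0.44 for C2-Br3 and a bond order of 1.34 for C6-O4.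

Which molecule gives electrons, and which receives them? The substrate has given up charge at the saddle point, and the allyl bromide has taken up charge at the transition state.

One question remains: how large is the barrier? Any energy needs its convention stated. The neural network potential OrbMol v2 provided both geometries and energies. Values are gas-phase electronic energy, measured from the complex of both partners, where nothing else is named. The climb comes out as a barrier of 14.3 kcal/mol. The blind guess of 15.0 kcal/mol for the barrier lies 0.7 kcal/mol over the calculated value. The path began from a single initial conformer. The potential was trained to match ωB97M-V with def2-TZVPD.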